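`C[O:6][C:1](=[O:5])[C:7](N)=[C:9](N)N`

C9-O6 forms and C1-O6 breaks in `C[O:6][C:1](=[O:5])[C:7](N)=[C:9](N)N>>C[O:6][C:9](N)(N)[C:7](N)=[C:1]=[O:5]`. The class of this step gathers steps that start from one molecule, drawn from two public data sets and recomputed alike, in each of which, as here, a carbon-oxygen bond forms, a carbon-oxygen bond breaks, a carbon-carbon single bond becomes a double bond and a carbon-carbon double bond becomes a single bond. In the steps of one class the same bonds change and the same ones share an atom; the members have at most 10 non-hydrogen atoms.

The reactant is a methyl ester with nine non-hydrogen atoms. Its carbonyl carbon C1 carries the double-bonded oxygen O5 and the methoxy oxygen O6, and the methyl group sits on O6. C1 is attached to C7, an alkene carbon that bears one amino group. The other alkene carbon, C9, bears two amino groups, and each of the three amino nitrogens carries two hydrogens. C1, C7 and C9 make up a three-carbon chain, with O6 on one end of it and the open target, C9, on the other. In this step O6 shifts between those two ends and takes its methyl group with it. C7-C9 drops to a single bond, and C1-C7 rises to a double bond. At the saddle point O6, C1, C7 and C9 form a four-membered ring, and O5 lies outside it. The product is a ketene, in which C1 bears just O5 and C7, and C9 is a saturated carbon bearing the methoxy group and both of its amino groups.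

Both barriers are electronic energies in the gas phase, counted from the minimum at the reactant end of the path, on geometries from B3LYP-D3(BJ)/def2-SVP. 56.7 kcal/mol at B3LYP/def2-SVP, 56.0 kcal/mol at B3LYP-D3(BJ)/def2-SVP: this step's barrier moves by -0.7 kcal/mol between the two. Of its class 302 steps are computed alike: for them that move has a median of -0.4 kcal/mol, and eight of ten lie between -1.1 kcal/mol and +0.2 kcal/mol: this step lies inside that span. In the median the class hardly moves, by -0.4 kcal/mol: what matters is the allowance; for a next step computed alike expect the barrier at B3LYP-D3(BJ)/def2-SVP within 0.7 kcal/mol of its barrier at B3LYP/def2-SVP plus the class's median: of the steps counted, eight of ten or more bear that out. Taken as it is, this step's barrier at B3LYP/def2-SVP misses the one at B3LYP-D3(BJ)/def2-SVP by 0.7 kcal/mol; the class's median added gives a sum of 56.3 kcal/mol, 0.3 kcal/mol away: within the allowance. This step belongs to the 302 steps counted.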